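The bonds to be made and broken can be read from the labelled reaction `C=CC[N+:3](=[CH2:4])[O-:6].C[C:2](C=O)=[CH2:9]>>C=CC[N:3]1[CH2:4][CH2:9][C@@:2](C)(C=O)[O:6]1`. As drawn, from left to right, this step is a 1,3-dipolar cycloaddition of a nitrone to an alkene. The nitrone `C=CC[N+:3](=[CH2:4])[O-:6]` presents a three-atom unit: the methylene carbon C4, the nitrogen N3 and the oxygen O6. N3 bears the formal positive charge, an allyl group and a double bond to C4, while O6 bears the formal negative charge and is joined to N3 by a single bond. The alkene `[CH2:9]=[C:2](C)C=O` has a methylene end, C9, doubly bonded to C2, and C2 carries a methyl group and a formyl group. Two new bonds form: C4-C9 joins the methylene carbon of the nitrone to the methylene end of the alkene, and O6-C2 joins the nitrone oxygen to the substituted alkene carbon. C4-N3 drops to a single bond, and C9-C2 drops to a single bond. N3-O6 is drawn as a single bond on both sides of the arrow. No pair of bonded atoms is separated in the drawing. The allyl double bond and the formyl group stand outside these changes. The product contains a new five-membered ring of N3, C4, C9, C2 and O6 and has no formal charges. In it, N3 keeps the allyl group, and C2 is a quaternary stereocentre bearing the methyl group, the formyl group, O6 and C9. At the transition state the reacting atoms form a ring of five atoms, and its shape is exo, with the formyl C=O s-cis to the reacting C9-C2 double bond. Both barriers are electronic energies in the gas phase, counted from the separated molecules, on geometries from B3LYP-D3(BJ)/def2-SVP. The barrier of this step: 11.0 kcal/mol at B3LYP/def2-SVP; 3.3 kcal/mol at B3LYP-D3(BJ)/def2-SVP; the move, -7.7 kcal/mol. For that change the class's median is -8.6 kcal/mol over 299 steps computed alike; eight of ten lie between -10.1 kcal/mol and -7.3 kcal/mol; this step lies inside that span. In eight of ten or more of these steps the class's median, added to the barrier at B3LYP/def2-SVP, gave the barrier at B3LYP-D3(BJ)/def2-SVP to within 1.5 kcal/mol: on a next step of the class computed alike allow for that much. For this step the sum is 2.4 kcal/mol and the barrier at B3LYP-D3(BJ)/def2-SVP 3.3 kcal/mol: 0.9 kcal/mol apart, within the allowance.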